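`[CH:7]#[N+:8][NH-:9].COC(OC)[C:6](C)=[CH2:3]`

Notes for later, one step, read the drawing slowly. On the alkene, C6 carries a methyl group and a carbon bearing two methoxy groups, and it is double-bonded to C3, a bare methylene end. Both oxygens sit on the carbon next to C6, one bond away from the reacting atoms' own substituent positions. On the other partner, C7 carries one hydrogen and is triple-bonded to N8, which has the formal positive charge. N9 hangs on N8, carries one hydrogen and has the formal negative charge. The step as drawn: `[CH:7]#[N+:8][NH-:9].COC(OC)[C:6](C)=[CH2:3]>>COC(OC)[C@@:6]1(C)[CH:7]=[N:8][NH:9][CH2:3]1`. The step drawn here, read from left to right, is a 1,3-dipolar cycloaddition of a nitrile imine to an alkene.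

Reading the two sides against each other: two bonds form, C7-C6 and N9-C3. C6-C3 drops to a single bond. C7-N8 is drawn triple on the left and double on the right. The formal charges on N8 and N9 are gone on the right. The product holds a ring of five atoms, running C6, C7, N8, N9, C3 and back to C6. C6 is now bonded to four carbons: the methyl carbon, the methoxy-bearing carbon, C7 and C3. N9 keeps its hydrogen, and C7 keeps its hydrogen too. The substituted alkene carbon ends up on the carbon of the other partner, and the methylene end on its nitrogen.

Two conventions for these notes. Energies are given in electronic energy at B3LYP-D3(BJ)/def2-SVP in the gas phase and a barrier is counted from the complex of the two partners, unless something else is named. By bond order is meant the Wiberg bond order in the IAO basis.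

The atoms to watch along the path are C7 with C6 and N9 with C3. Once 24% of the stretch of the path in which the bonds change lies behind, the electronic energy at B3LYP-D3(BJ)/def2-SVP in the gas phase has come to 10.1 kcal/mol above the complex of the two partners; C7-C6 measures 2.43 Å (bond order 0.15), N9-C3 measures 2.51 Å (0.15).

Where does the transition state lie? 35% of the stretch of the path in which the bonds change lies before the transition state. What do C7-C6 and N9-C3 measure there? Once 35% of the stretch of the path in which the bonds change lies behind, the electronic energy at B3LYP-D3(BJ)/def2-SVP in the gas phase has come to 11.0 kcal/mol above the complex of the two partners; C7-C6 measures 2.30 Å (bond order 0.25), N9-C3 measures 2.41 Å (0.24).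

How high is the barrier? The calculation gives an 11.0 kcal/mol barrier above the complex of the two partners, in electronic energy at B3LYP-D3(BJ)/def2-SVP in the gas phase. Beside it stands a 12.6 kcal/mol barrier above the complex of the two partners, in electronic energy at ωB97M-V/def2-TZVP//B3LYP-D3(BJ)/def2-SVP in the gas phase.

How far have the bond changes come at the transition state? Judged by how far the bond changes have come at the transition state, 25% on average (under 40% early, over 60% late), the transition state is early; the per cent of the stretch says where it lies on the way, which is another measure. Along the path the bonds change in one stage.

Now the same pairs once more, C7 with C6 and N9 with C3. Once 97% of the stretch of the path in which the bonds change lies behind, the electronic energy at B3LYP-D3(BJ)/def2-SVP in the gas phase has come to 40.2 kcal/mol below the complex of the two partners; C7-C6 measures 1.60 Å (bond order 0.93), N9-C3 measures 1.70 Å (0.90). Careful here: at 97% of that stretch the path is not yet at its end: the energy there lies 15.3 kcal/mol above the minimum at the product end of the path. The step comes out with a reaction energy of -55.5 kcal/mol between the minima at the two ends of the path, in electronic energy at B3LYP-D3(BJ)/def2-SVP in the gas phase.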